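`CC(=O)O/[CH:6]=[CH:2]/[CH:9]=[CH2:8].N#C[CH:5]=[CH2:3]>>CC(=O)O[C@H:6]1[CH:2]=[CH:9][CH2:8][C@H:5](C#N)[CH2:3]1`

`CC(=O)O/[CH:6]=[CH:2]/[CH:9]=[CH2:8].COC(=O)[CH:5]=[CH2:3]>>COC(=O)[C@H:5]1[CH2:8][CH:9]=[CH:2][C@H:6](OC(C)=O)[CH2:3]1`

Read from left to right, both reactions drawn here are of one class: each is a Diels-Alder reaction.

One thing differs between the two drawings: the group on C5, a cyano group in the cyano member and a methoxycarbonyl group in the methoxycarbonyl member. C5 gains a bond in the reaction, and the changed group sits directly on it. The diene is the same molecule in both reactions: a four-carbon chain running C6, C2, C9, C8, with double bonds at C2-C6 and C8-C9 and an acetoxy group on C6. C8 is a bare methylene end. The partner is acrylonitrile in the cyano member and methyl acrylate in the methoxycarbonyl member; each has a C5-C3 double bond, with C3 as a methylene end. Two new bonds form, C8-C5 and C6-C3, and no bond breaks outright. C2-C6, C8-C9 and C5-C3 each drop to a single bond, and C9-C2 rises to a double bond. Each product is a cyclohexene, a six-membered carbon ring with its double bond at C9-C2. The acetoxy group stays on C6 and the changed group stays on C5. C3 is the ring methylene between those two carbons, and C8 is the ring methylene between C5 and C9. C6 and C5 are both drawn as stereocentres.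

Both members' barriers are counted from the separated molecules; the geometries come from B3LYP-D3(BJ)/def2-SVP for both levels; gaps of 1.0 kcal/mol or less are left uncalled; the kind of energy and the medium stay the same throughout: electronic energy, in the gas phase. The members are compared by their exo transition states, and the endo ones are left out.

At B3LYP-D3(BJ)/def2-SVP the calculation gives 12.4 kcal/mol for the cyano member and 10.9 kcal/mol for the methoxycarbonyl member; the gap is 1.5 kcal/mol, and the lower barrier is the methoxycarbonyl member's.

At B3LYP-D3(BJ)/def2-TZVP one finds a barrier of 15.9 kcal/mol for the cyano member and of 15.1 kcal/mol for the methoxycarbonyl member: the two lie 0.8 kcal/mol apart, too close to call.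

Set against B3LYP-D3(BJ)/def2-SVP, B3LYP-D3(BJ)/def2-TZVP moves the cyano member's barrier by +3.5 kcal/mol and the methoxycarbonyl member's by +4.2 kcal/mol; the gap, the methoxycarbonyl member's barrier less the cyano member's, goes from -1.5 kcal/mol to -0.8 kcal/mol: a move of 0.7 kcal/mol.

Over 3,505 counted pairs, made of 3,749 reactions of this class, the median size of a barrier's move is 4.1 kcal/mol, that of a gap's move 0.3 kcal/mol; 0.7 kcal/mol or less is the move of eight gaps in ten; among the 2,051 pairs with a called gap at B3LYP-D3(BJ)/def2-SVP the order is the same at B3LYP-D3(BJ)/def2-TZVP for 1,809, the other way round for 2 and too close to call for 240; the count takes in this pair too.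

Should a further pair of this class come up, what the gap is at B3LYP-D3(BJ)/def2-SVP serves as the estimate at B3LYP-D3(BJ)/def2-TZVP, and eight of ten stay within 0.7 kcal/mol of that; a single barrier is another matter: its median move, 4.1 kcal/mol, is at least twice the gap's, 0.3 kcal/mol; these numbers leave aside how near either level comes to the truth.

The gap of this pair moves by 0.7 kcal/mol, which lies within the 0.7 kcal/mol that covers eight cases of ten; the methoxycarbonyl member has the lower barrier at B3LYP-D3(BJ)/def2-SVP; at B3LYP-D3(BJ)/def2-TZVP the two are too close to call.

How often such an estimate holds was counted on some computed cases of the class; for further cases it may hold less often.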